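Step to work through: `c1(cc(ccc1OC(C)C)-c1nnc(-[c:8]2cn[nH:6][cH:2]2)s1)Cl.[CH3:4]>>[NH:6]1[C@H:2]([CH3:4])[C:8](c2nnc(s2)-c2cc(Cl)c(OC(C)C)cc2)C=N1`.

The forecaster pictured C2 turning tetrahedral and the unpaired electron moving to C8. What happens here is an attack of a small carbon radical at a ring carbon of a five-membered aromatic ring.

The forecaster reasoned that the cost would be the aromatic character of the ring. It judged that loss to be less severe than for a benzene ring. It expected the gain to be considerable. The radical at C8 should spread into the thiadiazole ring and on into the chlorinated aryl group. It should also be conjugated with the remaining carbon-nitrogen double bond. The forecaster thought the lone pair on N6 would do little for a nearly neutral methyl radical, and it reasoned that this lone pair would not impede the attack much. The forecaster assumed that a carbon carrying only a hydrogen would be easy to reach.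

For the height, the forecaster reasoned from methyl additions to simple arenes. It expected the extended delocalisation to bring the barrier a little under the benzene case. It expected that barrier to be positive.

The step should be exothermic, so the transition state should be early. The forecaster inferred a long forming bond at C2-C4. It judged the forming bonds of methyl additions to unsaturated carbons to be a fair guide. It thought the stabilised product radical should stretch that bond slightly, if at all.

Now the calculation.

Barriers count from the separate molecules, as gas-phase electronic energy.

The origin of both energies and geometries is a neural network potential, OrbMol v2.

Take the ring bonds at C2. The reactant has a C8-C2 separation of 1.38 Å at the reactant end and N6-C2 at 1.34 Å at the reactant end of the path. The saddle point carries a C8-C2 separation of 1.41 Å at the transition state and N6-C2 at 1.36 Å at the saddle.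

The new bond in that same picture appears as C2-C4 at 2.23 Å in the transition state, and the guess of 2.31 Å for C2-C4 is 0.08 Å longer than the calculated value.

The optimised product structure has C2-C4 measuring 1.53 Å at the path's end, C8-C2 at 1.50 Å at the path's end and N6-C2 at 1.46 Å at the product end of the path.

On to the energies. Overall the step comes out at a -24.9 kcal/mol reaction energy, between the separate, relaxed molecules of the two sides.

For the climb, the computation finds a 6.4 kcal/mol barrier, and the blind forecast of 7.0 kcal/mol for the barrier lies 0.6 kcal/mol over the calculated value. One initial conformer lies behind the barrier. The potential aims to copy ωB97M-V in def2-TZVPD. To match DFT on steps of this kind, the energy of the separated reactants was raised by four tenths of a kcal/mol.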